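Bonds to sort out, with the drawing up front, `CC(C)CN=[C:7]=[N:6]C.[O:1]=[CH:3][OH:5]>>CC(C)C/N=[C:7](/[NH:6]C)[O:1][CH:3]=[O:5]`: N6-H5 and C7-O1 are made, O5-H5 is broken. The step drawn here, read from left to right, is an addition of a carboxylic acid to a carbodiimide over a ring of six, giving the O-acylisourea. The left side holds two molecules. `C[N:6]=[C:7]=NCC(C)C` is the carbodiimide: C7 is its central carbon, N6 is one of the two nitrogens and carries a methyl group, and the other nitrogen carries an isobutyl group. `[O:1]=[CH:3][OH:5]` is formic acid: O1 is the carbonyl oxygen, O5 the hydroxyl oxygen holding H5, and C3 the carbon joined to both, with one hydrogen of its own. The right side holds one molecule, `C[NH:6]/[C:7](=N/CC(C)C)[O:1][CH:3]=[O:5]`. N6 is now an amine nitrogen holding the former H5, and N6-C7 drops to a single bond. C7 has taken on O1, the acid's former carbonyl oxygen, and O1-C3 drops to a single bond, which leaves O1 as the link between C7 and C3. C3-O5 rises to a double bond, so O5, stripped of H5, is the carbonyl oxygen of the formyl group on O1. Neither side carries a formal charge. Geometries, harmonic frequencies and energies are all computed at B3LYP-D3(BJ)/def2-SVP in the gas phase; both reaction energies are taken between the separate, relaxed molecules of the two sides, the reactant side's energy being taken off the product side's; throughout this class two molecules become one; each species counts as an ideal gas at 1 atm, 298.15 K; what is called the entropy term is minus the temperature times the change of entropy: plus where entropy is lost, minus where it is gained. In electronic energy the reaction energy is -20.3 kcal/mol, in free energy -5.0 kcal/mol: this step's correction comes to +15.3 kcal/mol. By itself the entropy term is +13.2 kcal/mol: of two molecules' translation and rotation only one molecule's is left in the product; zero-point energy and thermal enthalpy make up the other +2.1 kcal/mol of the correction. Over all 30,148 computed steps in which two molecules become one, whatever their class, none larger than 28 non-hydrogen atoms, the corrections centre on a median of +18.1 kcal/mol, with four in five between +16.0 kcal/mol and +19.8 kcal/mol; so the rule by the count of molecules reads, for a step of no known class: its electronic reaction energy plus 18.1 kcal/mol, with 2.1 kcal/mol as the margin. That count is mostly of cycloadditions, though, and a whole class of any kind can lie outside its margin, often at about 15 kcal/mol. Taken by itself, this class has 71 counted steps with a median correction of +15.3 kcal/mol, and +14.6 kcal/mol to +16.4 kcal/mol holds four in five; the step told here stands inside that range. The class's own rule puts the reaction energy in free energy of a further step of the class at its electronic reaction energy plus 15.3 kcal/mol, margin 1.1 kcal/mol, and at least four in five of the counted corrections lie that near the median; such a margin covers the correction alone and says nothing of how accurate either reaction energy is. On this step, by the count of molecules alone, -20.3 kcal/mol plus 18.1 kcal/mol gives -2.2 kcal/mol, which lies 2.8 kcal/mol from the computed -5.0 kcal/mol: outside the count's margin of 2.1 kcal/mol. The class's rule on this step: -20.3 kcal/mol plus 15.3 kcal/mol gives -5.0 kcal/mol, which is the computed value to the tenth; on this step the class's rule is the closer of the two.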